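A fluorine atom and a hydrogen atom flank the phenyl end of the moving bond in each of the molecules treated here, while the other end carries a heteroaromatic ring with its own neighbours. Each shows the passage of two joined aromatic rings through a common plane. Each drawing carries atom labels on the moving bond and on the groups around it, and the text reads those labels throughout. The source of both geometries and energies is the neural network potential OrbMol v2. The opening example is `[cH:8]1[c:4]([c:5]2c([C@@H](NC(CC)=O)CC[CH2:7]2)cn1)-[c:6]1[c:1](F)cc(c(F)[cH:3]1)F`, compound P, in which C4-C6 joins a fluorinated phenyl ring to a pyridine ring. That pyridine ring is fused to a saturated carbon ring, and the saturated ring carries an amide nitrogen at a stereocentre, with a propanoyl group on that nitrogen. Next to the axis of compound P, C1 bears a fluorine, C3 bears a hydrogen, C5 belongs to a fused ring and C8 bears a hydrogen. The other fluorines of the phenyl ring lie away from the axis. Next comes `[c:14]12[n:10]cc(C)c(n2n[c:13](-[c:9]2ccc(S(=O)(C)=O)cc2)[c:12]1-[c:16]1[cH:17]cc(c[c:11]1F)F)C`, compound Q, in which C12-C16 joins a fluorinated phenyl ring to the pyrazole part of a fused pyrazole and pyrimidine system. The pyrimidine part carries methyl groups, and another fluorine sits para to the axis on the phenyl ring. Next to the axis of compound Q, C13 bears an aryl ring, C14 belongs to a fused ring, C17 bears a hydrogen and C11 bears a fluorine. The aryl ring on C13 is a phenyl ring with a methylsulfonyl group at its para position. The last is `c1cc[cH:26][c:20](-[n:25]2[c:24]([CH2:21]C)nn[c:18]2-[c:23]2ncc(-c3ccccc3)cc2)[c:19]1F`, compound R, in which N25-C20 joins a fluorinated phenyl ring to a triazole nitrogen. Of the four atoms beside the axis of compound R, C19 bears a fluorine, C26 bears a hydrogen, C24 bears a methylene carbon and C18 bears an aryl ring. That methylene carbon belongs to an ethyl group, and the aryl ring on C18 is a pyridine ring carrying a phenyl group. How do the barriers of these molecules rank? The passage through the plane sets the neighbours of the axis against each other in pairs. At the saddle point C5 of compound P faces C3 and C8 faces C1. The angle between the two ring planes of compound P moves from about 65° through 5° at the saddle to about 70°. Where C5 of compound P passes C3, the nearest approach is H7···H3 at 1.84 Å. Going through the plane brings C14 of compound Q past C17 and C13 past C11. In the form it leaves the twist of one ring against the other of compound Q is about 50°, at the transition state 0°, in the form it reaches about 50°. Where C14 of compound Q passes C17, N10···H17 closes to 2.16 Å at the saddle point. C13-C9 of compound Q turns as well on the way. At the transition state C24 of compound R faces C26 and C18 faces C19. The angle between the two ring planes of compound R reads 8° at the saddle point, against about 70° in the form it leaves and about 60° in the form it reaches. Where C24 of compound R passes C26, H21···H26 closes to 1.89 Å in the transition structure. The group joined through C18-C23 of compound R turns as well. The energies come next, read along each path from the form it leaves. Numbers mean gas-phase electronic energy, measured from the first minimum. The calculation returns a 14.0 kcal/mol barrier for compound P. Each barrier comes from one starting conformer only. Alongside it stand a climb of 7.6 kcal/mol to the saddle point for compound Q and a barrier of 21.5 kcal/mol for compound R. Each molecule has a single computed saddle point here, and others may exist. Counted from the start, the final form of compound P is 1.1 kcal/mol higher. The potential approximates ωB97M-V with def2-TZVPD. End minus start of compound Q is 0.0 kcal/mol, too little to call one the lower. The molecules differ in more than the groups next to the axis. The step of compound R ends 5.7 kcal/mol above its start. Taken together, the barriers give one order. Ranked by rising barrier: compound Q, compound P, compound R.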